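What could the forecaster see, and what not? It saw the two drawn molecules, the list of bonds that change, the method and the medium. It saw no energy, no distance and no bond order. The whole step reads `C[C:7](=O)[NH2:2].N[CH:6](N)O>>C[C:7](=O)[C:6](N)(N)O.[NH3:2]`, and partner A is `N[CH:6](N)O`, which bears C6 and H6, and partner B is `C[C:7]([NH2:2])=O`, which bears N2 and C7. C6 carries two amino groups, a hydroxyl group and the hydrogen H6. C7 is the carbonyl carbon of the amide, bonded to a methyl group, to oxygen and to N2. The list of changes is short. C6-C7 forms, H6-N2 forms, C6-H6 breaks, and C7-N2 breaks. The four reacting atoms close a ring of four atoms at the saddle point, and the products are the ketone `CC(=O)C(N)(N)O` and ammonia.

What did the forecaster make of this? The forecaster reasoned that the three heteroatom groups on C6 would make H6 hydride-like and would steady positive charge on C6 as H6 leaves. It reasoned that this should ease the cost of parting with that hydrogen. Against that, the forecaster judged the amide to be a reluctant target, since the lone pair on its nitrogen was thought to be shared with the carbonyl group. The forecaster argued that N2 could leave only once it had received H6. Four atoms would have to rearrange in one motion through a tight ring, with no catalyst at hand, so the forecaster expected a high barrier for a step of this kind. On the geometry, the forecaster expected the hydrogen transfer to be the more advanced part, with C6-H6 clearly stretched. It expected C6-C7 to remain long, because the carbonyl carbon should become receptive only as the nitrogen gives up its donation. With breaking and forming both partway, the forecaster guessed a central transition state.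

Which of these can be tested, and by what number? Geometry comes before energy. How long is the new carbon-carbon contact at the saddle point? The optimised structure has a C6-C7 distance of 2.26 Å at the transition state, against a C6-C7 distance of 1.56 Å at the product end of the path. The blind forecast of 2.10 Å for C6-C7 at the transition state is 0.16 Å shorter than the calculated value.

How much has the hydrogen let go of its carbon? The bond starts with a C6-H6 distance of 1.11 Å at the reactant end of the path, and the saddle point shows a C6-H6 distance of 1.59 Å at the transition state. For this bond, the forecast of 1.35 Å for C6-H6 is 0.24 Å shorter than the calculated value. The other two sides of the ring complete the picture, with an H6-N2 distance of 1.19 Å and a C7-N2 distance of 1.57 Å.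

Distances alone say little about how much bonding is left, and a measure is needed: by bond order is meant the Wiberg bond order in the IAO basis, by charge the IAO charge, at B3LYP-D3(BJ)/def2-SVP. By that measure C6-H6 has made 75% of its change in bond order at the transition state, and H6-N2 has made 59% of its change in bond order. For the two bonds at the carbonyl carbon, C6-C7 has made 32% of its change in bond order, while C7-N2 has made 38% of its change in bond order. What is the balance over the ring? On average the four forming and breaking bonds stand at 51% of their change in bond order. As to where the saddle point lies, the blind forecast that the transition state would be central holds: this is a central transition state.

Where does the energy go? A convention has to be fixed beforehand: unless something else is named, an energy here is an electronic energy at ωB97M-V/def2-TZVP on geometries from B3LYP-D3(BJ)/def2-SVP in the gas phase, and a barrier is counted from the complex of the two partners. Splitting the climb between the molecules, the 54.6 kcal/mol of electronic energy to distort partner A, the 21.1 kcal/mol of electronic energy to distort partner B and the electronic interaction energy of -3.2 kcal/mol between them add up to the barrier of 72.5 kcal/mol in electronic energy above the separated molecules at B3LYP-D3(BJ)/def2-SVP in the gas phase. The two ends of the path are separated by a reaction energy of 11.5 kcal/mol in electronic energy between the minima at the two ends of the path at ωB97M-V/def2-TZVP//B3LYP-D3(BJ)/def2-SVP in the gas phase. What remains is the height itself, for which the calculation finds an 85.7 kcal/mol barrier in electronic energy above the complex of the two partners at ωB97M-V/def2-TZVP//B3LYP-D3(BJ)/def2-SVP in the gas phase. Set against it, the blind forecast of 50.0 kcal/mol for the barrier in electronic energy above the complex of the two partners at ωB97M-V/def2-TZVP//B3LYP-D3(BJ)/def2-SVP in the gas phase lies 35.7 kcal/mol under the calculated value.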